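Let us begin with what the board shows: `CCOC(=O)[C:8]#[N+:2][O-:4].[CH:6]#[CH:5]>>CCOC(=O)[c:8]1[n:2][o:4][cH:5][cH:6]1`. On the left, C8 carries the ester group and is joined to N2 by a triple bond. N2 bears a positive formal charge and holds O4, which bears a negative one. The partner consists of C5 and C6, joined by a triple bond, each with a single hydrogen. On the right, C8-C6 and O4-C5 are new bonds, and the atoms C8, N2, O4, C5 and C6 make up a five-membered ring.

As drawn, from left to right, this step is a 1,3-dipolar cycloaddition of a nitrile oxide to an alkyne.

What should the climb depend on? The forecaster expected the barrier to come mainly from bending the two linear partners. It reasoned that the ester group would lower the empty orbital of the dipole. The forecaster argued that this would trim the barrier through better orbital matching. And where should the step end? From the structures one would expect a strongly downhill step. The forecaster reasoned that the alkyne would give up only one pi bond and that the new ring would gain aromatic stabilisation. It judged that the ester group would have little effect on the reaction energy, since it would conjugate comparably with the nitrile oxide and with the ring.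

Before we put a number on the climb, we fix our terms. Here, unless something else is named, an energy here is an electronic energy at ωB97M-V/def2-TZVP on geometries from B3LYP-D3(BJ)/def2-SVP in the gas phase and a barrier is counted from the separated molecules. The calculation finds a barrier that comes to 11.9 kcal/mol above the separated molecules, in electronic energy at ωB97M-V/def2-TZVP//B3LYP-D3(BJ)/def2-SVP in the gas phase.

The blind forecast of 12.5 kcal/mol for the barrier in electronic energy above the separated molecules at ωB97M-V/def2-TZVP//B3LYP-D3(BJ)/def2-SVP in the gas phase proved 0.6 kcal/mol too high, which counts as a hit.

Now we keep the geometries and change the level. Side by side, the barrier in electronic energy above the separated molecules in the gas phase, always with the saddle point and the minima on both sides as optimised at B3LYP-D3(BJ)/def2-SVP, comes to 7.1 kcal/mol at B3LYP-D3(BJ)/def2-SVP, 9.7 kcal/mol at B3LYP/6-31G(d), 12.4 kcal/mol at ωB97X-D/6-311+G(d,p) and 11.9 kcal/mol at ωB97M-V/def2-TZVP. Set against B3LYP-D3(BJ)/def2-SVP, B3LYP/6-31G(d)//B3LYP-D3(BJ)/def2-SVP raises the barrier, counted from the separated molecules, by 2.6 kcal/mol; both barriers are in electronic energy in the gas phase. Likewise, set against B3LYP-D3(BJ)/def2-SVP, ωB97X-D/6-311+G(d,p)//B3LYP-D3(BJ)/def2-SVP raises the barrier, counted from the separated molecules, by 5.3 kcal/mol; both barriers are in electronic energy in the gas phase.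

One last variation on the barrier remains. The barrier, counted from the separated molecules, rises by 1.1 kcal/mol on the way from the gas phase into a conductor-like polarizable continuum model of toluene, at B3LYP-D3(BJ)/def2-SVP, in electronic energy, and the barrier, counted from the separated molecules, rises by 1.2 kcal/mol on the way from the gas phase into the SMD (solvation model based on density) continuum model of toluene, at B3LYP-D3(BJ)/def2-SVP, in electronic energy. The barrier, counted from the separated molecules, rises by 2.0 kcal/mol on the way from the gas phase into a conductor-like polarizable continuum model of acetonitrile, at B3LYP-D3(BJ)/def2-SVP, in electronic energy, and the barrier, counted from the separated molecules, rises by 1.7 kcal/mol on the way from the gas phase into the SMD (solvation model based on density) continuum model of acetonitrile, at B3LYP-D3(BJ)/def2-SVP, in electronic energy.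

Where does the step lead? The path closes with a -85.3 kcal/mol reaction energy between the minima at the two ends of the path, in electronic energy at ωB97M-V/def2-TZVP//B3LYP-D3(BJ)/def2-SVP in the gas phase. Beside it stands a -80.2 kcal/mol reaction energy between the minima at the two ends of the path, in electronic energy at B3LYP-D3(BJ)/def2-SVP in the gas phase. We also note a -88.9 kcal/mol reaction energy between the separate, relaxed molecules of the two sides, in electronic energy at ωB97M-V/def2-TZVP//B3LYP-D3(BJ)/def2-SVP in the gas phase. The blind forecast of -64.0 kcal/mol for the reaction energy in electronic energy between the separate, relaxed molecules of the two sides at ωB97M-V/def2-TZVP//B3LYP-D3(BJ)/def2-SVP in the gas phase proved 24.9 kcal/mol too high.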